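Let us begin with the board, and with what sits on the reacting atoms: `C1CC1[c:6]1[n:5][n:3][cH:2][n:11][n:10]1.O=[N+]([O-])/[CH:7]=[CH:8]/C1CC1>>O=[N+]([O-])[C@H:7]1[C@H:2]2[N:3]=[N:5][C@:6](C3CC3)([N:10]=[N:11]2)[C@@H:8]1C1CC1`. The azine is a six-membered ring with four nitrogens. C2 carries a hydrogen and C6 carries a cyclopropyl group, and the two carbons stand opposite each other across the ring. On the alkene, C7 carries the nitro group and C8 carries a second cyclopropyl group. As drawn, from left to right, this step is a Diels-Alder reaction of an azine with an alkene or allene. Reading across the arrow, C2-C7 and C6-C8 are the two bonds that form. C7-C8 drops to a single bond, as do C2-N3, C2-N11, N5-C6 and N10-C6, and N3-N5 and N11-N10 each gain double-bond character. In the product, C2 and C6 are linked three ways: through N3-N5, through N11-N10 and through C7-C8.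

How high is this step, then? And if we keep one saddle point, how many numbers can we quote for its barrier? We need a convention before we answer: the setting, unless another is named: electronic energy, ωB97M-V/def2-TZVP//B3LYP-D3(BJ)/def2-SVP, the gas phase, with a barrier measured from the separated molecules. For the saddle point, the calculation finds a barrier that comes to 18.5 kcal/mol above the separated molecules, in electronic energy at ωB97M-V/def2-TZVP//B3LYP-D3(BJ)/def2-SVP in the gas phase.

Now we walk through the kinds of energy, one at a time. Zero-point energy is the vibrational energy that a molecule keeps even in its lowest vibrational state. That term brings us to a barrier that comes to 19.9 kcal/mol above the separated molecules, in electronic energy with zero-point energy at ωB97M-V/def2-TZVP//B3LYP-D3(BJ)/def2-SVP in the gas phase. Enthalpy comes next, with a barrier that comes to 19.1 kcal/mol above the separated molecules, in enthalpy at ωB97M-V/def2-TZVP//B3LYP-D3(BJ)/def2-SVP in the gas phase. Free energy opens with a barrier that comes to 34.6 kcal/mol above the separated molecules, in free energy (harmonic, 1 atm) at ωB97M-V/def2-TZVP//B3LYP-D3(BJ)/def2-SVP in the gas phase. The low modes have a treatment of their own, which gives a barrier that comes to 34.9 kcal/mol above the separated molecules, in free energy (low modes after Grimme, 1 atm) at ωB97M-V/def2-TZVP//B3LYP-D3(BJ)/def2-SVP in the gas phase. The standard state is the remaining choice. The harmonic treatment there has a barrier that comes to 32.7 kcal/mol above the separated molecules, in free energy (harmonic, 1 M) at ωB97M-V/def2-TZVP//B3LYP-D3(BJ)/def2-SVP in the gas phase. The low-mode treatment there has a barrier that comes to 33.0 kcal/mol above the separated molecules, in free energy (low modes after Grimme, 1 M) at ωB97M-V/def2-TZVP//B3LYP-D3(BJ)/def2-SVP in the gas phase.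

From where do we count, though? The complex as starting point brings a barrier that comes to 25.1 kcal/mol above the complex of the two partners, in electronic energy at ωB97M-V/def2-TZVP//B3LYP-D3(BJ)/def2-SVP in the gas phase. In free energy the complex gives a barrier that comes to 27.8 kcal/mol above the complex of the two partners, in free energy (low modes after Grimme, 1 atm) at ωB97M-V/def2-TZVP//B3LYP-D3(BJ)/def2-SVP in the gas phase.

Where does the step lead? The path ends with a -13.0 kcal/mol reaction energy between the minima at the two ends of the path, in electronic energy at ωB97M-V/def2-TZVP//B3LYP-D3(BJ)/def2-SVP in the gas phase. It also carries a -6.0 kcal/mol reaction energy between the minima at the two ends of the path, in electronic energy at B3LYP-D3(BJ)/def2-SVP in the gas phase.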